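Start with what sits on the ring as drawn, in `CC(C)[C:5]1=[C:10](C)[CH2:9][CH:4]=[CH:3][CH2:1]1>>CC(C)[c:5]1[c:10](C)[cH:9][cH:4][cH:3][cH:1]1.[H][H]`. As drawn, from left to right, this step is a loss of dihydrogen from a cyclohexa-1,4-diene to an arene.

The reactant, `C[C:10]1=[C:5](C(C)C)[CH2:1][CH:3]=[CH:4][CH2:9]1`, is a ring of six carbons. C5 carries an isopropyl group, C10 carries a methyl group, and these two neighbouring carbons share the double bond C5-C10. The other double bond, C4-C3, lies across the ring, and each of its carbons carries one hydrogen and no other group. The remaining two ring carbons, C1 and C9, are methylene carbons, and they hold the hydrogens that react. C1 is bonded to C5 and C3, which places it next to the carbon with the isopropyl group. C9 is bonded to C10 and C4, which places it next to the carbon with the methyl group. C1 and C9 stand opposite each other in the ring, with two ring atoms between them either way.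

Each of these carbons gives up one of its two hydrogens: H1-C1 and C9-H9 break, and H1-H9 forms. That new bond makes dihydrogen, `[H][H]`. In the ring, C1-C5, C1-C3, C10-C9 and C9-C4, all single as drawn in the reactant, gain double-bond character, while C5-C10 and C4-C3, double as drawn, become bonds of a benzene ring. The methyl and isopropyl groups keep all their own bonds. The organic product, `C[c:10]1[cH:9][cH:4][cH:3][cH:1][c:5]1C(C)C`, is that benzene ring, with the two groups on neighbouring carbons and one hydrogen left on each of C1 and C9.

Counted from the reactant at its lowest located minimum: electronic energies, gas phase, geometries from B3LYP-D3(BJ)/def2-SVP throughout. This step's barrier reads 44.8 kcal/mol at B3LYP-D3(BJ)/def2-SVP and 48.6 kcal/mol at ωB97M-V/def2-TZVP, a move by +3.8 kcal/mol. Among the 83 steps of its class computed alike the median move is +3.6 kcal/mol; between +3.2 kcal/mol and +4.0 kcal/mol lie eight of ten: this step lies inside that span. Add the class's median to a barrier at B3LYP-D3(BJ)/def2-SVP: in eight of ten or more of these steps the sum lay within 0.4 kcal/mol of the barrier at ωB97M-V/def2-TZVP; on a next step of the class allow for as much. On this step itself 44.8 kcal/mol with the median added gives 48.4 kcal/mol, 0.2 kcal/mol from the 48.6 kcal/mol at ωB97M-V/def2-TZVP: within that allowance; with nothing added the two barriers lie 3.8 kcal/mol apart; this step is itself among the 83 steps counted.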